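Note to self: start with what sits on the reacting atoms in `[CH:7]#[N+:5][NH-:1].CC(=O)C1=CC(=O)[CH:4]=[CH:8]C1=O>>CC(=O)C1=CC(=O)[C@H:4]2[NH:1][N:5]=[CH:7][C@H:8]2C1=O`. In the three-atom partner `[CH:7]#[N+:5][NH-:1]` each end carries one hydrogen and nothing else: C7 has its hydrogen and a triple bond to N5, and N1 has its hydrogen and a single bond to N5. N5 carries the formal plus charge and N1 the formal minus charge. In `CC(=O)C1=CC(=O)[CH:4]=[CH:8]C1=O` the reacting atoms are C4 and C8, joined by a double bond inside the ring. Each has one hydrogen, and each is bonded to a ring carbonyl carbon. Beyond the carbonyl next to C8 comes the ring carbon that holds the acetyl group. Beyond the carbonyl next to C4 comes a ring carbon with a hydrogen on it.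

As drawn, from left to right, this step is a 1,3-dipolar cycloaddition of a nitrile imine to an alkene.

Now the account of the step. Two bonds form, C7-C8 and N1-C4. C7 therefore goes to the alkene carbon on the acetyl side of the ring, and N1 goes to the other alkene carbon. C7-N5 drops to a double bond. C8-C4 drops to a single bond. N5-N1 is drawn single on both sides, so the drawing alone says nothing about it. Nothing breaks as drawn, and every hydrogen stays on its atom.

In the product `CC(=O)C1=CC(=O)[C@H:4]2[NH:1][N:5]=[CH:7][C@H:8]2C1=O`, N1 keeps its hydrogen and is bonded to N5 and C4. N5 is double-bonded to C7, which still carries its hydrogen and now also bonds to C8. The formal charges are gone. C4 and C8 each carry one hydrogen, are drawn as stereocentres, and are joined by a single bond along which the new ring is fused to the old one. The acetyl group, both ring carbonyls and the remaining ring double bond are drawn the same on both sides. At the transition state, the reacting atoms C7, N5, N1, C4 and C8 form a ring of five atoms. So the question for the path is this: how far have C7-C8 and N1-C4 come at the saddle point?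

Energies are electronic, at B3LYP-D3(BJ)/def2-SVP in the gas phase, counted from the complex of the two partners; how far a bond has come means the share made of its change in Wiberg bond order between the path's two ends. 6.4 kcal/mol up to the saddle point, -47.3 kcal/mol from end to end of the path. The saddle point has C7-C8 at 2.28 Å (bond order 0.26) and N1-C4 at 2.39 Å (bond order 0.21). The 273 steps of its class, computed alike, have a median of 23% for how far the two forming bonds have come at the saddle point, and eight of ten lie between 19% and 26%; here it is 24% on the mean: this step lies inside that span. Of these steps the half with a reaction energy of -56.0 kcal/mol or under has its saddle points at a median of 22%, the other half at 25%: in this class the bonds have come less far at the saddle points of the more downhill steps; this step is of the less downhill half. Beside two other classes computed alike, from the most downhill on, each with its median reaction energy and the median of how far the bonds have come at its saddle points: this step's class, 273 steps: -56.0 kcal/mol, 23%; a 1,3-dipolar cycloaddition of an azide to an alkene, 434 steps: -21.0 kcal/mol, 35%; a [1,5]-sigmatropic shift of a silyl group around a cyclopentadiene ring, 152 steps: +1.4 kcal/mol, 51%. Eight of ten or more of the steps of this step's class keep within 4 points of its median; allow for as much on a next step of the class; less far the more downhill that next step is.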